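`CC(C)/[CH:5]=[S+:6]/[O-:8].CNC(=O)[CH:4]=[CH2:7]>>CNC(=O)[C@@H:4]1[O:8][S:6][C@@H:5](C(C)C)[CH2:7]1`

`CC(C)/[CH:5]=[S+:6]/[O-:8].C1CC([CH:4]=[CH2:7])C1>>CC(C)[C@@H:5]1[S:6][O:8][C@@H:4](C2CCC2)[CH2:7]1`

As drawn, from left to right, either reaction is a 1,3-dipolar cycloaddition of a sulfine (a thiocarbonyl oxide) to an alkene.

The methylcarbamoyl member and the cyclobutyl member share one dipole: an isopropyl group and a hydrogen stand on C5, C5 is doubly bonded to S6, which carries a positive formal charge, and S6 is singly bonded to O8, which carries a negative one. Both also share the alkene core: C4 is doubly bonded to C7, a methylene end, and C4 holds one hydrogen and one other group. In both reactions two bonds form, C5-C7 and O8-C4. C5-S6 drops to a single bond, and C7-C4 drops to a single bond. The formal charges on S6 and O8 are absent from the drawn products. The one group that is changed is that other group on C4, an atom that gains a bond. In the methylcarbamoyl member, this group is bonded to C4 through its carbonyl carbon, and its nitrogen bears a hydrogen and a methyl group. In the cyclobutyl member, it is bonded to C4 through a carbon of its saturated carbocycle. Each product is a saturated five-membered ring of three carbons, one sulfur and one oxygen. Its atoms run C4, O8, S6, C5, C7 and back to C4, with the isopropyl group on C5 and the changed group on C4.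

The two barriers have the same kind of zero: the separated molecules; the numbers compared are electronic energies at B3LYP-D3(BJ)/def2-SVP; which barrier is the lower is said only for gaps over 1.0 kcal/mol; no structure is optimised anew in the solvent model: the geometries are the gas-phase ones. In the gas phase the barrier is 3.1 kcal/mol for the methylcarbamoyl member and 7.3 kcal/mol for the cyclobutyl member; the gap is 4.2 kcal/mol, and the lower barrier is the methylcarbamoyl member's. In a conductor-like polarizable continuum model of toluene the calculation gives 5.3 kcal/mol for the methylcarbamoyl member and 8.3 kcal/mol for the cyclobutyl member; the gap is 3.0 kcal/mol, and the lower barrier is the methylcarbamoyl member's. The change from the gas phase to the conductor-like model of toluene moves the methylcarbamoyl member's barrier by +2.2 kcal/mol and the cyclobutyl member's by +1.0 kcal/mol; the gap between the two, counted as the cyclobutyl member's barrier less the methylcarbamoyl member's, changes from +4.2 kcal/mol to +3.0 kcal/mol, by 1.2 kcal/mol. Over 436 counted pairs, made of 356 reactions of this class, by size, the median move is 1.2 kcal/mol for a barrier and 0.3 kcal/mol for a gap, and eight gaps of ten move by 0.6 kcal/mol or less; where the gap is called in the gas phase, in 297 pairs, the order holds in the conductor-like model of toluene in 272, turns in none and is too close to call in 25; this pair is one of those counted. Should a further pair of this class come up, the gap in the conductor-like model of toluene is estimated as the gap in the gas phase, plus or minus 0.6 kcal/mol in eight cases of ten; against a gap's 0.3 kcal/mol, a barrier's own median move is 1.2 kcal/mol: twice as much or more; how true the continuum model is lies outside these numbers. This pair's own move of the gap, 1.2 kcal/mol, lies beyond the 0.6 kcal/mol that covers eight cases of ten; the order of the two holds, with the methylcarbamoyl member the lower in the gas phase as in the conductor-like model of toluene.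

How often such an estimate holds was counted on some computed cases of the class; for further cases it may hold less often.

Oxidised sulfur needs a larger basis than def2-SVP. B3LYP-D3(BJ)/def2-SVP puts the gas-phase barriers too low: on the same geometries ωB97M-V/def2-TZVP gives 14.9 kcal/mol for the methylcarbamoyl member and 18.2 kcal/mol for the cyclobutyl member.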